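`N[CH:9]1O[CH2:2]1.[CH-:7]=[N+:3]=[CH2:8]>>N[CH:9]1O[CH2:2][CH2:8][N:3]=[CH:7]1` As drawn, an epoxide that bears an amino group on one ring carbon meets a three-atom chain of carbon, nitrogen and carbon with a formal negative charge on one end carbon and a formal positive charge on nitrogen. The bonds C9-C7 and C2-C8 form, and the carbon-carbon bond of the epoxide, C9-C2, breaks; the product is a six-membered ring that holds oxygen and nitrogen. In the calculation the reactant end of the path is one complex in which the two partners lie side by side.

In e, and in the order reactant end of the path, transition state, product end, the labelled atoms bear these IAO charges, at B3LYP-D3(BJ)/def2-SVP: C7 -0.23, -0.07, 0.00; C9 0.17, 0.15, 0.16; C2 -0.07, -0.10, -0.05; C8 -0.28, -0.23, -0.15; N3 0.02, -0.08, -0.26. N3 is the central atom of the three-atom chain, drawn with the formal positive charge and joined to both end carbons, and the largest shift toward negative charge among the labelled atoms on the way to the transition state is N3's: 0.10 e. C7 is the end carbon drawn with the formal negative charge, the atom that becomes the imine carbon of the product ring next to the amino-bearing carbon, and on the way to the transition state C7 has become more positive by 0.16 e: the largest such shift among the labelled atoms. By the transition state about half of the shift in charge on the labelled atoms has taken place.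

Again reactant end, transition state, product end of the path: the Wiberg orders (IAO basis, at B3LYP-D3(BJ)/def2-SVP) of the bonds that change: C9-C7 0.00, 0.32, 0.97; C2-C8 0.00, 0.36, 1.00; C9-C2 0.99, 0.61, 0.00; C8-N3 1.63, 1.35, 1.01. The two new carbon-carbon bonds join the chain ends to the two epoxide carbons, while the ring oxygen stays bonded to both of these carbons, and at the transition state the bonds that form or break have gone through about the same share of their change in bond order: 33% to 39%. The synchronicity at the transition state is 0.96: it is counted only over the bonds that form or break (C9-C7, C2-C8 and C9-C2), not over those that only change their order, and 1 would mean that all of them have gone through the same share of their change in bond order. For the insertion of the chain into the carbon-carbon bond of the epoxide the computed path has a barrier in electronic energy above the separated molecules at ωB97M-V/def2-TZVP//B3LYP-D3(BJ)/def2-SVP in the gas phase that comes to 52.8 kcal/mol.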